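`C/[CH:4]=[CH:8]/[CH2:1][SiH2:3]c1ccoc1`

Look at the silicon atom, Si3. It carries two hydrogens and a furan ring, and its remaining bond goes to the methylene carbon C1. Next to C1 stands C8, and C8 is double-bonded to C4, which bears a methyl group and one hydrogen. Here is the reaction as drawn: `C/[CH:4]=[CH:8]/[CH2:1][SiH2:3]c1ccoc1>>C[C@@H:4]([CH:8]=[CH2:1])[SiH2:3]c1ccoc1`. As drawn, from left to right, this step is a 1,3-silyl shift of an allylsilane. What has to change? The Si3-C1 bond breaks and the Si3-C4 bond forms, so silicon ends up on the carbon that bears the methyl group. C1-C8 rises to a double bond, and C8-C4 drops to a single bond.

One saddle point lies between these two structures, yet how many numbers can you quote for its barrier? Which kind of energy do you mean, and from which point do you count? Let us fix the ground. What follows is electronic energy at ωB97M-V/def2-TZVP on geometries from B3LYP-D3(BJ)/def2-SVP in the gas phase, with each barrier counted from the reactant at its lowest located minimum, wherever nothing else is named. Your starting value is a barrier that comes to 46.3 kcal/mol above the reactant at its lowest located minimum, in electronic energy at ωB97M-V/def2-TZVP//B3LYP-D3(BJ)/def2-SVP in the gas phase.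

What about zero-point energy? With it you have a barrier that comes to 45.3 kcal/mol above the reactant at its lowest located minimum, in electronic energy with zero-point energy at ωB97M-V/def2-TZVP//B3LYP-D3(BJ)/def2-SVP in the gas phase. Enthalpy is the next kind. The enthalpy of activation is the difference in enthalpy between the saddle point and the reactant. In the calculation you find a barrier that comes to 44.8 kcal/mol above the reactant at its lowest located minimum, in enthalpy at ωB97M-V/def2-TZVP//B3LYP-D3(BJ)/def2-SVP in the gas phase. At B3LYP-D3(BJ)/def2-SVP in the gas phase, enthalpy in place of electronic energy lowers the barrier, counted from the reactant at its lowest located minimum, by 1.5 kcal/mol. And free energy? You are looking at a barrier that comes to 46.4 kcal/mol above the reactant at its lowest located minimum, in free energy (harmonic, 1 atm) at ωB97M-V/def2-TZVP//B3LYP-D3(BJ)/def2-SVP in the gas phase. Then come the low modes, and here you read a barrier that comes to 46.0 kcal/mol above the reactant at its lowest located minimum, in free energy (low modes after Grimme, 1 atm) at ωB97M-V/def2-TZVP//B3LYP-D3(BJ)/def2-SVP in the gas phase. The standard state is the next thing to vary, and the harmonic value becomes a barrier that comes to 46.4 kcal/mol above the reactant at its lowest located minimum, in free energy (harmonic, 1 M) at ωB97M-V/def2-TZVP//B3LYP-D3(BJ)/def2-SVP in the gas phase. Its partner with the treated low modes stands as a barrier that comes to 46.0 kcal/mol above the reactant at its lowest located minimum, in free energy (low modes after Grimme, 1 M) at ωB97M-V/def2-TZVP//B3LYP-D3(BJ)/def2-SVP in the gas phase.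

From where is all this counted? The path itself has a starting point of its own, and from it you get a barrier that comes to 45.7 kcal/mol above the minimum at the reactant end of the path, in electronic energy at ωB97M-V/def2-TZVP//B3LYP-D3(BJ)/def2-SVP in the gas phase.

And where does the step lead? The calculation arrives at a 2.8 kcal/mol reaction energy between the minima at the two ends of the path, in electronic energy at ωB97M-V/def2-TZVP//B3LYP-D3(BJ)/def2-SVP in the gas phase. Next comes a 3.1 kcal/mol reaction energy between the minima at the two ends of the path, in electronic energy at B3LYP-D3(BJ)/def2-SVP in the gas phase.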